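`C[C:6]1(C)[CH:8]=[CH:2][C:1](c2ccc([N+](=O)[O-])cc2)=[CH:5][S:7]1`

Notes on this step, starting from the drawing. The saturated ring carbon C6 carries two methyl groups and no hydrogen, and it is bonded to S7 on one side and to C8 on the other. S7 has no substituent of its own: its two ring neighbours are C6 and C5. C5 bears one hydrogen and is double-bonded to C1, and C1 carries the para-nitrophenyl group. C8 and C2 each bear one hydrogen and are joined by a double bond, and C2 is bonded to C1. That makes six ring atoms in the reactant: S7, C5, C1, C2, C8 and C6. The whole step, labelled: `C[C:6]1(C)[CH:8]=[CH:2][C:1](c2ccc([N+](=O)[O-])cc2)=[CH:5][S:7]1>>C[C:6](C)=[CH:8]/[CH:2]=[C:1](/c1ccc([N+](=O)[O-])cc1)[CH:5]=[S:7]`. As drawn, from left to right, this step is a six-electron ring opening of a 2H-thiopyran, in which the bond from sulfur to the saturated ring carbon breaks, to an open-chain thiocarbonyl compound with a cis middle double bond. S7-C6 breaks, and that opens the ring. The double bonds then shift along the chain. C8-C2 drops to a single bond, and C1-C5 drops to a single bond. C6-C8 rises to a double bond, C2-C1 rises to a double bond, and S7-C5 rises to a double bond. New in the product: S7 is a terminal sulfur bound to C5 alone, and C6, with its two methyl groups, is the other end of the chain. C1 is now a branch point, with the aryl ring, C5 and the double bond to C2 around it. Counted from the reactant at its lowest located minimum: electronic energies, gas phase, geometries from B3LYP-D3(BJ)/def2-SVP throughout. Between B3LYP-D3(BJ)/def2-SVP and ωB97M-V/def2-TZVP this step's barrier moves by +8.1 kcal/mol: from 23.8 kcal/mol to 31.9 kcal/mol. The moves of 290 steps computed alike in its class have the median +8.0 kcal/mol; the middle eight tenths reach from +7.2 kcal/mol to +8.5 kcal/mol: this step lies inside that span. What carries over to a next step computed alike is the barrier at B3LYP-D3(BJ)/def2-SVP plus the class's median, with an allowance of 0.8 kcal/mol, as an estimate of the barrier at ωB97M-V/def2-TZVP: in eight of ten cases or more a counted step stayed within the allowance. With no median added, this step's two barriers, 23.8 kcal/mol and 31.9 kcal/mol, are 8.1 kcal/mol apart; the sum with the median is 31.8 kcal/mol, 0.1 kcal/mol the distance left: within the allowance. This step is one of the 290 steps counted.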